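`COC[C:2](=[O:1])[CH2:3][SiH3:4]`

I begin with what is drawn, and I take it atom by atom. C2 carries the carbonyl oxygen O1 and a methoxymethyl group. Next to C2 sits the methylene carbon C3, and C3 carries the silyl group with Si4. I write the step out: `COC[C:2](=[O:1])[CH2:3][SiH3:4]>>COC[C:2]([O:1][SiH3:4])=[CH2:3]`. The step drawn here, read from left to right, is a 1,3-shift of a silyl group from carbon to oxygen. One bond forms and one breaks. Si4-O1 forms. Si4-C3 breaks. C3-C2 rises to a double bond, and C2-O1 drops to a single bond. The methoxymethyl group keeps all its drawn bonds. No ring is drawn on either side. Si4, C3, C2 and O1 make a chain of four atoms. That is my inventory, and I move on.

From the structures one would expect a compact four-membered arrangement, with Si4 bound to C3 and O1 at once. The forecaster reasoned that silicon would expand its coordination, so that Si4-O1 would change before Si4-C3. Both bonds would have to be engaged at once, so the transition state should be central. The forecaster pictured one stage through a single transition state. The forecaster judged that the four-membered ring would raise the barrier.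

Now I commit to the path, and I fix my terms first. Unless something else is named, barriers are counted from the minimum at the reactant end of the path and given in electronic energy, in the gas phase, at B3LYP-D3(BJ)/def2-SVP. By bond order is meant the Wiberg bond order in the IAO basis.

I keep my eye on Si4 and its neighbours O1 and C3. Once 26% of the stretch of the path in which the bonds change lies behind, the electronic energy at B3LYP-D3(BJ)/def2-SVP in the gas phase has come to 16.2 kcal/mol above the minimum at the reactant end of the path; Si4-O1 measures 2.23 Å (bond order 0.15), Si4-C3 measures 1.99 Å (0.80).

Where does the transition state lie? 59% of the stretch of the path in which the bonds change lies before the transition state. The blind forecast that the transition state would be central holds: early or late is judged here by the bond orders: on average the two forming and breaking bonds have come 55% of their way at the transition state (early under 40%, late over 60%), which makes it central; the place on the way, in per cent of the stretch, is a second measure.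

How high is the barrier? The calculation gives a barrier of 27.0 kcal/mol at ωB97M-V/def2-TZVP//B3LYP-D3(BJ)/def2-SVP in the gas phase, in electronic energy, above the minimum at the reactant end of the path. Beside it stands a barrier of 31.2 kcal/mol at B3LYP-D3(BJ)/def2-SVP in the gas phase, in electronic energy, above the minimum at the reactant end of the path. The blind forecast of 28.0 kcal/mol for the barrier in electronic energy above the minimum at the reactant end of the path at B3LYP-D3(BJ)/def2-SVP in the gas phase was 3.2 kcal/mol too low.

And do the two bonds change together or one after the other? Si4-O1 is half changed at 56% of the stretch of the path in which the bonds change, and Si4-C3 is half changed at 57% of that stretch. The blind forecast that Si4-O1 would change before Si4-C3 along the path stays open: the calculation does not settle it.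

As for the shape of the path, the forecast that the path would run in one stage holds: along the path the bonds change in one stage.

Then I go past the top and look at the same three atoms, Si4, O1 and C3. Once 98% of the stretch of the path in which the bonds change lies behind, the electronic energy at B3LYP-D3(BJ)/def2-SVP in the gas phase has come to 9.2 kcal/mol above the minimum at the reactant end of the path; Si4-O1 measures 1.74 Å (bond order 0.73), Si4-C3 measures 2.66 Å (0.05). From the point at 98% of that stretch the energy has 15.4 kcal/mol yet to fall to the minimum at the product end of the path. For the whole step I write down a -6.2 kcal/mol reaction energy at B3LYP-D3(BJ)/def2-SVP in the gas phase, in electronic energy, between the minima at the two ends of the path.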